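Notes to self, groups first, on `C/[CH:4]=[CH:7]/[CH:1]=[CH:5]/Cl.COC(=O)OC[CH:2]=[O:9]>>COC(=O)OC[C@H:2]1[C@@H:4](C)[CH:7]=[CH:1][C@@H:5](Cl)[O:9]1`. The four-carbon chain runs C4, C7, C1, C5: a methyl group sits on C4, a chlorine atom on C5, and C7 and C1 carry hydrogens only. In the other partner, C2 is double-bonded to O9 and carries a methylene, whose oxygen leads on to a carbonate group with a methyl end.

The step drawn here, read from left to right, is a hetero-Diels-Alder reaction of a diene with a heterodienophile. C4-C2 forms and C5-O9 forms, and these two new bonds close a six-membered ring of C2, C4, C7, C1, C5 and O9. C2-O9 drops to a single bond, C4-C7 and C1-C5 drop to single bonds, and C7-C1 rises to a double bond. The shape of the transition state is endo.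

How high is the barrier of this step? Counted from where? And how far does the figure move with the method and the medium?

Unless the sentence names something else, read every energy as electronic energy at ωB97M-V/def2-TZVP on geometries from B3LYP-D3(BJ)/def2-SVP in the gas phase and every barrier as measured from the separated molecules. The step has a 22.7 kcal/mol barrier at ωB97M-V/def2-TZVP//B3LYP-D3(BJ)/def2-SVP in the gas phase, in electronic energy, above the separated molecules.

Now the starting point. The two partners also form a complex, and that minimum is a second zero. The same saddle point has a 24.9 kcal/mol barrier at ωB97M-V/def2-TZVP//B3LYP-D3(BJ)/def2-SVP in the gas phase, in electronic energy, above the complex of the two partners. The next thing to note is the distance between the two zeros at the method that made the geometries. Counted from the complex of the two partners the barrier in electronic energy at B3LYP-D3(BJ)/def2-SVP in the gas phase is 5.0 kcal/mol higher than counted from the separated molecules. Keep basis-set superposition in mind: with a double-zeta basis, partners that sit close use each other's basis functions, so the complex and the saddle point both come out a few kcal/mol too low relative to the separated molecules.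

That closes the question of the zero, and the method comes next. Keeping the structures of the saddle point and of the minima on both sides as B3LYP-D3(BJ)/def2-SVP gave them, the barrier in electronic energy above the separated molecules in the gas phase is 16.0 kcal/mol at B3LYP-D3(BJ)/def2-SVP, 23.6 kcal/mol at M06-2X/def2-TZVP, 19.2 kcal/mol at PBE0-D3(BJ)/def2-TZVP, 19.8 kcal/mol at ωB97X-D/def2-SVP and 22.7 kcal/mol at ωB97M-V/def2-TZVP. Three of these can be set against the method of the geometries. First, with B3LYP-D3(BJ)/def2-SVP as the reference, M06-2X/def2-TZVP//B3LYP-D3(BJ)/def2-SVP gives a barrier, counted from the separated molecules, that is 7.6 kcal/mol higher, in electronic energy in the gas phase. Next, with B3LYP-D3(BJ)/def2-SVP as the reference, PBE0-D3(BJ)/def2-TZVP//B3LYP-D3(BJ)/def2-SVP gives a barrier, counted from the separated molecules, that is 3.2 kcal/mol higher, in electronic energy in the gas phase. Then, with B3LYP-D3(BJ)/def2-SVP as the reference, ωB97X-D/def2-SVP//B3LYP-D3(BJ)/def2-SVP gives a barrier, counted from the separated molecules, that is 3.8 kcal/mol higher, in electronic energy in the gas phase.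

Solvent comes at the end of the list, in four continuum settings. Going from the gas phase to a conductor-like polarizable continuum model of toluene at B3LYP-D3(BJ)/def2-SVP, in electronic energy, moves the barrier, counted from the separated molecules, by 0.9 kcal/mol: the two values count as about the same. Going from the gas phase to the SMD (solvation model based on density) continuum model of toluene at B3LYP-D3(BJ)/def2-SVP, in electronic energy, raises the barrier, counted from the separated molecules, by 1.8 kcal/mol. Now the other solvent. Going from the gas phase to a conductor-like polarizable continuum model of acetonitrile at B3LYP-D3(BJ)/def2-SVP, in electronic energy, raises the barrier, counted from the separated molecules, by 1.5 kcal/mol. Going from the gas phase to the SMD (solvation model based on density) continuum model of acetonitrile at B3LYP-D3(BJ)/def2-SVP, in electronic energy, raises the barrier, counted from the separated molecules, by 2.1 kcal/mol.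

Where does the step lead? The ring closure has a reaction energy of -26.3 kcal/mol at ωB97M-V/def2-TZVP//B3LYP-D3(BJ)/def2-SVP in the gas phase, in electronic energy, between the minima at the two ends of the path. The path shows a reaction energy of -24.4 kcal/mol at B3LYP-D3(BJ)/def2-SVP in the gas phase, in electronic energy, between the minima at the two ends of the path.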